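How high is the barrier when this ring gives up its chair? Here is the molecule, a quinoline hydrazide carrying a saturated carbon ring: `O=C(NN)c1nc2c(cccc2)[c:8](c1)[C@H:6]1[CH2:4][CH2:1][C@H:3]([CH2:2][CH2:5]1)[O:7]C`

The moving part is that saturated ring, and reading it bond by bond gives C3-C2, C2-C5, C5-C6, C6-C4, C4-C1 and C1-C3. The motion is a cyclohexane ring leaving its chair. C3 and C6 face each other across the ring, and the other ring atoms are plain methylene carbons. O7 sits on C3 and carries a methyl group, while C8 on C6 belongs to the quinoline, whose hydrazide hangs on the carbon beside the quinoline nitrogen. The energies and structures were taken from OrbMol v2 (a neural network potential).

The forecaster began from the unsubstituted ring, reasoning that groups at only the opposite positions C3 and C6 left a plain carbon ring underneath, whose exit from the chair ran over a half-chair-like crest built from eclipsing along several ring bonds and from angle strain. It then read the two groups as cis across the ring, which put the small oxygen O7 axial and the bulky quinoline carbon C8 equatorial, the better of the two chairs, though one still paying a modest cost for O7 leaning over the axial hydrogens on its face. Twisting the ring carried O7 away from those hydrogens, and the forecaster took that release to bring the end point down a little relative to the parent ring. The aromatic group at C6 was judged to stay pseudo-equatorial and keep its orientation, with its neighbouring ring hydrogen and peri hydrogen resting against the hydrogens on C4 and C5. A small penalty seemed possible if the crest pinched C6, but the ring had the freedom to flex and place the pinch on carbons away from it. The hydrazide was far off, a spectator, with no new internal hydrogen bond in view. The forecast therefore put the barrier at about the parent value or a touch under it, and the end point a little under the parent's.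

Now the calculation, point by point. In the chair, O7 on C3 is axial and C8 on C6 is equatorial. A chair with an axial group need not be the lower of the ring's two chairs. From the chair the ring goes over to a twist-boat. The other chair lies beyond this step and was not computed. The ring's puckering amplitude goes from 0.58 Å in the chair to 0.59 Å in the transition structure and to 0.80 Å in the twist-boat. The scale is gas-phase electronic energy, from the first minimum. The ring faces a climb of 11.2 kcal/mol to the saddle point. One initial conformer underlies the barrier. On the barrier the forecaster gave 10.3 kcal/mol, which is 0.9 kcal/mol too low. The second minimum sits 5.9 kcal/mol above the first. The guess for end minus start, 5.0 kcal/mol, lay 0.9 kcal/mol too low. The twist-boat needs 5.3 kcal/mol for the reverse step. The potential aims to copy ωB97M-V with def2-TZVPD.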